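Which bonds does the step `C[C:7]#[C:5]C.C[B:8](Br)[Br:1]>>C/[C:7](=[C:5](\C)[Br:1])[B:8](C)Br` make and break between its labelled atoms? On the left, C5 and C7 each carry one methyl group and are joined by a triple bond; B8 carries one methyl group and two bromine atoms, Br1 and a second one. The step drawn here, read from left to right, is a haloboration of an alkyne, boron and the halogen adding to one side over four centres. The left side holds two molecules: an alkyne with a methyl group at each end, and a borane with boron bound to that methyl group and the two bromine atoms. The right side holds one molecule, an alkene with boron on one alkene carbon and bromine on the other. C7-B8 forms, a new bond from the alkyne carbon C7 to boron. C5-Br1 forms at the other alkyne carbon. B8-Br1 breaks: Br1 passes from boron to C5. C7-C5, triple on the left, is a double bond on the right. At C7 stand a methyl group and B8; at C5 stand a methyl group and Br1. B8 and Br1 are drawn cis across C7-C5, and the two methyl groups likewise. Both levels are run on one set of geometries, from B3LYP-D3(BJ)/def2-SVP; reaction energies are differences between the separate, relaxed molecules of the two sides; electronic energies in the gas phase are used throughout. From B3LYP-D3(BJ)/def2-SVP to B3LYP-D3(BJ)/def2-TZVP this step's reaction energy goes from -17.0 kcal/mol to -14.5 kcal/mol: a shift of +2.5 kcal/mol. Among the 62 steps counted for this class, the same change of level shifts the reaction energy by +3.1 kcal/mol in the median, by +2.4 kcal/mol to +4.0 kcal/mol in eight of ten; among those counted, this step lies inside that span. For a further step in this class, the reaction energy at B3LYP-D3(BJ)/def2-TZVP is estimated as the one at B3LYP-D3(BJ)/def2-SVP plus 3.1 kcal/mol, with a margin of 0.9 kcal/mol (how far the span above reaches from its median); what the margin covers is the shift's spread among the counted steps, not the error of either level. On this step: -17.0 kcal/mol plus 3.1 kcal/mol gives -13.9 kcal/mol; the calculation at B3LYP-D3(BJ)/def2-TZVP has -14.5 kcal/mol; the difference, 0.6 kcal/mol, is inside the margin.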